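Two bonds have to be made in `C1CC1[C:3]#[N+:2][O-:1].C[C:6](c1c(F)c(F)c(F)c(F)c1F)=[O:4]>>C[C@@:6]1(c2c(F)c(F)c(F)c(F)c2F)[O:1][N:2]=[C:3](C2CC2)[O:4]1`: C3-O4 and O1-C6. None has to be broken outright, though O4-C6 drops to a single bond and the triple bond C3-N2 of the drawing becomes a double bond. On the left, C3 carries the cyclopropyl ring, O1 bears the formal negative charge and N2 the formal positive charge. C6 carries a methyl group and a pentafluorophenyl ring. In the product, `C[C@@:6]1(c2c(F)c(F)c(F)c(F)c2F)[O:1][N:2]=[C:3](C2CC2)[O:4]1`, the atoms O1, N2, C3, O4 and C6 make up a ring of five atoms, and both formal charges are gone.

The step drawn here, read from left to right, is a 1,3-dipolar cycloaddition of a nitrile oxide to a carbonyl group.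

How high does the path climb between these two ends? From which point is that height counted? And how far does the number move when the level of theory or the surrounding medium changes?

The setting, unless another is named: electronic energy, ωB97M-V/def2-TZVP//B3LYP-D3(BJ)/def2-SVP, the gas phase, with a barrier measured from the separated molecules. For the saddle point of this step the calculation finds a 7.5 kcal/mol barrier above the separated molecules, in electronic energy at ωB97M-V/def2-TZVP//B3LYP-D3(BJ)/def2-SVP in the gas phase.

Two molecules that meet can settle into a complex, and this minimum at the reactant end of the path is a starting point of its own. The same saddle point then carries a 17.8 kcal/mol barrier above the complex of the two partners, in electronic energy at ωB97M-V/def2-TZVP//B3LYP-D3(BJ)/def2-SVP in the gas phase. The distance between the two zeros has its own value at the level on which the structures were optimised. Counted from the complex of the two partners the barrier in electronic energy at B3LYP-D3(BJ)/def2-SVP in the gas phase is 13.2 kcal/mol higher than counted from the separated molecules. One caution: in a basis of this size each partner borrows the other's basis functions once the two are close, which lowers the complex and the transition state by a few kcal/mol against the separated molecules (basis-set superposition).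

The next question concerns the method. What becomes of the barrier above the separated molecules when the structures stay as they are and only the energy evaluation changes? In the calculation, one set of structures, the saddle point and the minima on both sides as optimised at B3LYP-D3(BJ)/def2-SVP, gives a barrier in electronic energy above the separated molecules in the gas phase of 5.3 kcal/mol at B3LYP-D3(BJ)/def2-SVP, 6.2 kcal/mol at PBE0-D3(BJ)/def2-SVP, 10.6 kcal/mol at ωB97X-D/6-311+G(d,p) and 7.5 kcal/mol at ωB97M-V/def2-TZVP. Two comparisons start from the level of the geometries. In the first, going from B3LYP-D3(BJ)/def2-SVP to PBE0-D3(BJ)/def2-SVP//B3LYP-D3(BJ)/def2-SVP, in electronic energy in the gas phase, moves the barrier, counted from the separated molecules, by 0.9 kcal/mol: the two values count as about the same. In the second, going from B3LYP-D3(BJ)/def2-SVP to ωB97X-D/6-311+G(d,p)//B3LYP-D3(BJ)/def2-SVP, in electronic energy in the gas phase, raises the barrier, counted from the separated molecules, by 5.3 kcal/mol.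

The surrounding medium is the last setting varied, with two continuum models for each of two solvents. For the first solvent, at B3LYP-D3(BJ)/def2-SVP, in electronic energy, a conductor-like polarizable continuum model of acetonitrile in place of the gas phase raises the barrier, counted from the separated molecules, by 4.2 kcal/mol, and at B3LYP-D3(BJ)/def2-SVP, in electronic energy, the SMD (solvation model based on density) continuum model of acetonitrile in place of the gas phase raises the barrier, counted from the separated molecules, by 4.1 kcal/mol. For the second, at B3LYP-D3(BJ)/def2-SVP, in electronic energy, a conductor-like polarizable continuum model of toluene in place of the gas phase raises the barrier, counted from the separated molecules, by 2.2 kcal/mol, and at B3LYP-D3(BJ)/def2-SVP, in electronic energy, the SMD (solvation model based on density) continuum model of toluene in place of the gas phase raises the barrier, counted from the separated molecules, by 2.9 kcal/mol.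

Past the saddle point lies the closed ring, where C6 is bound to both O1 and O4 and C3 to both N2 and O4. The step carries a -29.4 kcal/mol reaction energy between the minima at the two ends of the path, in electronic energy at ωB97M-V/def2-TZVP//B3LYP-D3(BJ)/def2-SVP in the gas phase. The same path shows a -18.7 kcal/mol reaction energy between the minima at the two ends of the path, in electronic energy at B3LYP-D3(BJ)/def2-SVP in the gas phase.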